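Start with what stays put: every bond on the drawing survives the step, and the end form is drawn exactly like the start form. My pair is `c1cc[cH:7][c:5](-[c:6]2[cH:2]c(cc[c:9]2[O:4]C)CN2CCC(C)CC2)[c:1]1[O:10]C`, molecule A, turning about C5-C6, and `C1Cc2c([cH:17][c:16](-[c:14]3[cH:13]ccc[c:11]3[O:21]C)[n:15]2-[c:18]2cc(C(=O)O)c(O)c[cH:20]2)CC1`, molecule B, turning about C14-C16. The step, each time, is the passage of two linked aromatic rings through one plane. Before going through the atoms, a note on where my figures come from. The geometries and energies are those of OrbMol v2, a neural network potential.

At the moving part, both drawings share one feature: a benzene ring on one side of the axis, with the same pair of neighbours flanking the bond. Of the four atoms beside the axis of molecule A, C9 bears a methoxy group, C2 bears a hydrogen, C1 bears a methoxy group and C7 bears a hydrogen. Next to the axis of molecule B, C11 bears a methoxy group, C13 bears a hydrogen, N15 bears an aryl ring and C17 bears a hydrogen. The partner ring is where they part ways: another benzene ring in A, a pyrrole ring in B, where the nitrogen sits directly beside the axis and holds a whole ring of its own.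

Molecule A first. Read the labels before anything else: O10 sits on C1 and O4 on C9, with H2 on C2 and H7 on C7. In the flat form of molecule A C1 lines up with C2, and C7 with C9. At the start the twist about C5-C6 of molecule A is about 55°, at the transition state 1°, at the end about 60°. At the saddle point, where C1 of molecule A meets C2, O10···H2 is down to 1.91 Å; on the edge where C7 of molecule A faces C9, the closest contact at the transition state is H7···O4 at 1.93 Å. Values are gas-phase electronic energy, counted from the starting form. The path goes up by a climb of 11.2 kcal/mol to the saddle point for molecule A, with a return barrier of molecule A of 9.7 kcal/mol alongside. One starting conformer of each molecule was followed. The second minimum of molecule A sits 1.5 kcal/mol above the first.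

Now the other axis. Here O21 sits on C11, H13 on C13 and H17 on C17, and C18 is the ring atom bonded to N15. At the saddle point C11 of molecule B faces C17 and C13 faces N15. The twist about C14-C16 of molecule B moves from about 50° through 1° in the transition structure to about 50°. Where C11 of molecule B passes C17, the nearest approach is O21···H17 at 2.14 Å; where C13 of molecule B passes N15, H13···C18 closes to 2.23 Å at the saddle point. The group joined through N15-C18 of molecule B turns as well. The path over the top gives a 5.3 kcal/mol barrier for molecule B. The end of molecule B lies at 0.4 kcal/mol against the start, which counts as level. The potential was built to copy ωB97M-V with def2-TZVPD.

Let me add a last note about the paths before the comparison. Each molecule has one computed saddle point here, and more may exist. Now the comparison itself. Molecule B passes over a barrier 5.9 kcal/mol lower than that of molecule A. Out on the rims, A carries a methylpiperidine ring on a methylene link, while B carries a saturated carbon ring fused to its pyrrole, plus a carboxylic acid and a hydroxyl group on its aryl ring. The molecules differ in more than the groups next to the axis.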